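`C[Si](C)(C)OC[C@:5]1(F)[N:2]=[N:4]1>>C[Si](C)(C)OC[C:5]F.[N:2]#[N:4]`

`CC(C)(C)OC[C@@:5]1(F)[N:2]=[N:4]1>>CC(C)(C)OC[C:5]F.[N:2]#[N:4]`

The two reactions drawn here belong to one class: read from left to right, each is a loss of dinitrogen from a diazirine to a carbene.

Single change between the two: the silicon atom of the trimethylsiloxy member is a carbon atom in the tert-butoxy member, and in both that atom carries three methyl groups and one oxygen. The rest of the drawing is shared. Each reactant is a diazirine, a three-membered ring of one carbon and two nitrogens. The ring carbon is C5; the nitrogens are N2 and N4, joined to each other by a double bond. Outside the ring, C5 carries a fluorine and a methylene carbon. The changed group, trimethylsiloxy or tert-butoxy, stands on that methylene carbon through its oxygen. Its place is therefore further off: neither on a reacting atom nor next to one, with the methylene carbon between it and C5. In both reactions C5-N2 and C5-N4 break, and no new pair of atoms becomes bonded. The N2-N4 bond is drawn double in the ring and triple in the dinitrogen that leaves. The other product is the carbene: C5 now has two bonds, one to fluorine and one to the methylene carbon, and the changed group stays on that carbon.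

Which barrier is the lower is said only for gaps over 1.0 kcal/mol; all barriers here come from one level, B3LYP-D3(BJ)/def2-SVP, in the gas phase; a barrier means, for both members, the height above the reactant at its lowest located minimum; each structure is optimised at B3LYP-D3(BJ)/def2-SVP, and the harmonic frequencies are computed on it at the same level; zero-point-corrected means that the zero-point energy of the harmonic vibrations is added to the electronic energy.

For the trimethylsiloxy member the barrier in electronic energy is 34.2 kcal/mol, for the tert-butoxy member it is 36.8 kcal/mol, a gap of 2.6 kcal/mol with the trimethylsiloxy member as the lower.

In the zero-point-corrected energy the barrier is 31.8 kcal/mol for the trimethylsiloxy member and 34.4 kcal/mol for the tert-butoxy member: the trimethylsiloxy member has the lower one, by 2.6 kcal/mol.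

The change from electronic energy to the zero-point-corrected energy moves the trimethylsiloxy member's barrier by -2.4 kcal/mol and the tert-butoxy member's by -2.4 kcal/mol: taken as the tert-butoxy member's barrier less the trimethylsiloxy member's, the gap is +2.6 kcal/mol before the change and after, no move to the tenth.

Among 102 counted pairs that 78 reactions of the class form, the same change of the kind of energy moves a barrier by 2.3 kcal/mol in the median and a pair's gap by 0.1 kcal/mol, sizes without sign; eight of ten gaps move by 0.2 kcal/mol or less; 60 of the pairs have a gap that is called in electronic energy: in the zero-point-corrected energy the order is kept in 58 of these, turned round in none and too close to call in 2; this pair is among those counted.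

For a further pair of this class, the gap in electronic energy carries over to the zero-point-corrected energy as it is, within 0.2 kcal/mol in eight cases of ten; a barrier by itself moves by 2.3 kcal/mol in the median, at least twice as far as a gap (0.1 kcal/mol); how true the harmonic treatment is lies outside these numbers.

Here the gap moves by 0.0 kcal/mol and so lies within the 0.2 kcal/mol that eight of ten keep; and the order stands: the lower barrier is the trimethylsiloxy member's in electronic energy and in the zero-point-corrected energy.

How often such an estimate holds was counted on some computed cases of the class; for further cases it may hold less often.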